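Bonds to track in `C/[N:1]=[CH:4]/[C:8](Br)=[N+:3]=[N-:2]>>C[n:1]1[cH:4][c:8](Br)[n:3][n:2]1`: N1-N2 is the new bond, and C4-C8, N1-C4, C8-N3 and N3-N2 change order. As drawn, nothing breaks. Reading the left side along the chain gives five atoms in a row: N1, which carries the methyl group, then C4, then C8, which carries the bromine, then N3 and N2. The two ends of that chain are N1 and N2, so joining them closes a ring. The product `C[n:1]1[cH:4][c:8](Br)[n:3][n:2]1` has a five-membered ring holding three nitrogens and two carbons. The drawn formal charges, plus on N3 and minus on N2, are absent from the right side.

As drawn, from left to right, this step is a ring closure of an alpha-diazoimine to a 1,2,3-triazole.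

Note to self: "the barrier" of one saddle point can be quoted as several numbers, all correct, so each number stays tied to its zero and its level. One molecule goes in, which leaves no pair of partners to separate. Three things are open. How high is the saddle point? Is the count made from the reactant at its lowest located minimum, or from the minimum at the reactant end of the path, and what does that choice do here? How far does the number move when the same geometries go to other levels?

The convention for these notes: unless something else is named, an energy here is an electronic energy at ωB97M-V/def2-TZVP on geometries from B3LYP-D3(BJ)/def2-SVP in the gas phase, and a barrier is counted from the reactant at its lowest located minimum.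

The calculation places the saddle point at a 9.3 kcal/mol barrier in electronic energy above the reactant at its lowest located minimum at ωB97M-V/def2-TZVP//B3LYP-D3(BJ)/def2-SVP in the gas phase.

Now the other zero. Counted that way, the path has a 9.3 kcal/mol barrier in electronic energy above the minimum at the reactant end of the path at ωB97M-V/def2-TZVP//B3LYP-D3(BJ)/def2-SVP in the gas phase.

Next, the level of theory, with the structures left untouched. With the saddle point and the minima on both sides kept as optimised at B3LYP-D3(BJ)/def2-SVP, the barrier in electronic energy above the reactant at its lowest located minimum in the gas phase comes to 7.8 kcal/mol at B3LYP-D3(BJ)/def2-SVP, 7.4 kcal/mol at B3LYP-D3(BJ)/6-31G(d), 11.4 kcal/mol at M06-2X/def2-TZVP and 9.3 kcal/mol at ωB97M-V/def2-TZVP.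

Each of these also deserves a line against the level that made the geometries. Going from B3LYP-D3(BJ)/def2-SVP to B3LYP-D3(BJ)/6-31G(d)//B3LYP-D3(BJ)/def2-SVP, in electronic energy in the gas phase, moves the barrier, counted from the reactant at its lowest located minimum, by 0.3 kcal/mol, which counts as about the same. The second shift is worth keeping beside it. Going from B3LYP-D3(BJ)/def2-SVP to M06-2X/def2-TZVP//B3LYP-D3(BJ)/def2-SVP, in electronic energy in the gas phase, raises the barrier, counted from the reactant at its lowest located minimum, by 3.7 kcal/mol.

Last, where the step leads.

The step has a reaction energy of -30.3 kcal/mol in electronic energy between the minima at the two ends of the path at ωB97M-V/def2-TZVP//B3LYP-D3(BJ)/def2-SVP in the gas phase.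

It also has a reaction energy of -25.4 kcal/mol in electronic energy between the minima at the two ends of the path at B3LYP-D3(BJ)/def2-SVP in the gas phase.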